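`C[N:9]([SiH3:2])[C:1](C1CC1)=[O:8]`

Start with the labels on Si2, N9 and O8 in `C[N:9]([SiH3:2])[C:1](C1CC1)=[O:8]>>C/[N:9]=[C:1](\C1CC1)[O:8][SiH3:2]`: they name the bonds to be made and broken. As drawn, from left to right, this step is a 1,3-shift of a silyl group from nitrogen to oxygen.

On the left stands an amide. C1 is the carbonyl carbon, double-bonded to O8 and single-bonded to N9, and it carries a cyclopropyl ring. N9 has three partners: C1, a methyl group and the silyl group, whose silicon Si2 bears three hydrogens. O8 has C1 as its one partner.

On the right stands an imidate with the silyl group on oxygen. Si2-O8 is the new bond, and Si2-N9 is gone. N9-C1 rises to a double bond, and C1-O8 drops to a single bond. On this side N9 has two partners, C1 and the methyl group, and O8 has two, C1 and Si2.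

One set of geometries, optimised at B3LYP-D3(BJ)/def2-SVP, serves both levels; by reaction energy is meant the difference between the reactant and the product, each at its lowest located minimum; the comparison is of electronic energies in the gas phase. This step's reaction energy is 4.0 kcal/mol at M06-2X/def2-TZVP and 4.9 kcal/mol at ωB97M-V/def2-TZVP: the reaction energy shifts by +0.9 kcal/mol. For this class (201 counted steps), the shift has a median of +1.0 kcal/mol, eight of ten from +0.6 kcal/mol to +1.4 kcal/mol; this step, one of those counted, lies inside that span. For a further step of this class, the estimate of the reaction energy at ωB97M-V/def2-TZVP is the value at M06-2X/def2-TZVP plus 1.0 kcal/mol, give or take 0.4 kcal/mol, that span's farthest reach from its median; the margin is on the shift between the two levels alone, not on how accurate either level is. Applied to this step, the rule turns 4.0 kcal/mol into 5.0 kcal/mol (plus 1.0 kcal/mol); the calculation at ωB97M-V/def2-TZVP has 4.9 kcal/mol; the two values lie 0.1 kcal/mol apart, inside the margin; the rule aside, 0.9 kcal/mol separates the value at M06-2X/def2-TZVP from the value at ωB97M-V/def2-TZVP.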